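`C/[N:9]=[N+:8](\C)[N-:2]C(=O)C(F)(F)F.CC[C:5]#[CH:7]>>CC[C:5]1=[CH:7][N:9](C)[N:8](C)[N:2]1C(=O)C(F)(F)F`

`COC(=O)[N-:2]/[N+:8](C)=[N:9]/C.CC[C:5]#[CH:7]>>CC[C:5]1=[CH:7][N:9](C)[N:8](C)[N:2]1C(=O)OC`

The two reactions shown share their class: either one, taken from left to right as drawn, is a 1,3-dipolar cycloaddition of an azimine to an alkyne.

The single change between the two structures lies on the carbonyl carbon attached to N2: the trifluoroacetyl member has a trifluoromethyl group on that carbon, the methoxycarbonyl member a methoxy group. In each member the left-hand side holds two separate molecules. One is the azimine, a chain of three nitrogens, N9, N8 and N2, with a methyl group on N9 and another on N8, a double bond N9-N8, a formal positive charge on N8 and a formal negative charge on N2, which carries the carbonyl group. The other is the terminal alkyne, with an ethyl group on C5, a hydrogen on C7 and a triple bond C7-C5. The right-hand side holds one molecule, built on a ring of five atoms running N2, N8, N9, C7, C5. Two bonds form, N9-C7 and N2-C5, and neither stands on the left-hand side. No link between two atoms is gone: N9-N8 drops to a single bond, C7-C5 is a double bond on the right-hand side, and the formal charges on N8 and N2 are absent there. On both sides the carbonyl carbon is bonded to N2, an atom that takes on a new bond, and the changed group stands on that carbon, one atom removed from N2.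

Which member has the lower, that is the more negative, reaction energy is said only for differences above 1.0 kcal/mol; a reaction energy is, for both members, the difference between the separate, relaxed molecules of the two sides, left-hand side subtracted from right-hand side; the four reaction energies are electronic energies, computed for the gas phase; at neither level is a structure relaxed again: reactants and products stand as optimised at B3LYP-D3(BJ)/def2-SVP. The trifluoroacetyl member has a reaction energy of -56.8 kcal/mol at B3LYP/def2-SVP, the methoxycarbonyl member one of -56.9 kcal/mol, 0.1 kcal/mol from each other: no lower member is named. The trifluoroacetyl member's reaction energy at B3LYP-D3(BJ)/def2-SVP amounts to -65.9 kcal/mol, the methoxycarbonyl member's to -64.8 kcal/mol; the difference comes to 1.1 kcal/mol, and the lower value belongs to the trifluoroacetyl member. Run the methoxycarbonyl member's reaction forwards and the trifluoroacetyl member's backwards, on paper: the energy of that exchange is the methoxycarbonyl member's reaction energy less the trifluoroacetyl member's. The trifluoroacetyl member's reaction energy shifts by -9.1 kcal/mol between B3LYP/def2-SVP and B3LYP-D3(BJ)/def2-SVP; the methoxycarbonyl member's shifts by -7.9 kcal/mol; that takes the difference from -0.1 kcal/mol to +1.1 kcal/mol: a change of 1.2 kcal/mol. For this class the count runs over 570 pairs, which draw on 377 reactions: this change of level shifts a reaction energy by 8.0 kcal/mol and the difference within a pair by 0.4 kcal/mol, median sizes; in eight pairs out of ten the difference changes by at most 0.9 kcal/mol; a lower member is named at B3LYP/def2-SVP in 460 pairs; at B3LYP-D3(BJ)/def2-SVP that member stays lower in 424, gives way in none, and the call is too close in 36; this pair was itself counted. In the case of one more pair from this class, the difference at B3LYP/def2-SVP is kept as the estimate at B3LYP-D3(BJ)/def2-SVP, with 0.9 kcal/mol either way covering eight cases out of ten; the ranking is kept in 424 of 460 ranked pairs; one reaction energy alone shifts by 8.0 kcal/mol in the median, at least double the 0.4 kcal/mol of a difference; the 0.9 kcal/mol reflects how the differences scatter, not how accurate either level is. Held against that rule, this pair's difference changes by 1.2 kcal/mol, outside the rule's 0.9 kcal/mol; and a ranking is possible at B3LYP-D3(BJ)/def2-SVP (the trifluoroacetyl member lower) but not at B3LYP/def2-SVP.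

How often such an estimate holds was counted on some computed cases of the class; for further cases it may hold less often.

On the same geometries the more reliable ωB97M-V/def2-TZVP gives reaction energies of -62.7 kcal/mol for the trifluoroacetyl member and -62.8 kcal/mol for the methoxycarbonyl member. By those values the two reaction energies are too close to rank.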